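`C1CCC([C:4](=[O:7])[CH2:9][SiH3:6])C1`

C4 is a carbonyl carbon: it bears O7, a cyclopentyl ring and the methylene carbon C9. C9 in turn carries the silyl group through Si6, so silicon sits two bonds away from C4 and three away from O7 along the chain.

The step as drawn is `C1CCC([C:4](=[O:7])[CH2:9][SiH3:6])C1>>C1CCC([C:4]([O:7][SiH3:6])=[CH2:9])C1`.

As drawn, from left to right, this step is a 1,3-shift of a silyl group from carbon to oxygen.

Which bonds have to change? Si6-O7 forms and Si6-C9 breaks. C4-O7 drops to a single bond and C9-C4 rises to a double bond.

What should this cost, judged from the structures alone? The forecaster pictured a cyclic arrangement of Si6, C9, C4 and O7 with silicon briefly five-coordinate. It reasoned that a small unsubstituted silyl group should reach this arrangement easily, but the need to break a genuine silicon-carbon bond should keep the barrier from being low. For the energy of the reaction the forecaster reasoned that a much stronger silicon-oxygen bond should overcompensate for trading the carbonyl double bond for a weaker carbon-carbon double bond. The product should therefore lie below the reactant.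

How high does the saddle point lie? Unless something else is named, an energy here is an electronic energy at ωB97M-V/def2-TZVP on geometries from B3LYP-D3(BJ)/def2-SVP in the gas phase and a barrier is counted from the minimum at the reactant end of the path. The step has to cross a 26.8 kcal/mol barrier above the minimum at the reactant end of the path, in electronic energy at ωB97M-V/def2-TZVP//B3LYP-D3(BJ)/def2-SVP in the gas phase.

The blind forecast of 36.0 kcal/mol for the barrier in electronic energy above the minimum at the reactant end of the path at ωB97M-V/def2-TZVP//B3LYP-D3(BJ)/def2-SVP in the gas phase was 9.2 kcal/mol too high.

What becomes of that number once the energy is no longer bare? The zero-point term leads to a 26.3 kcal/mol barrier above the minimum at the reactant end of the path, in electronic energy with zero-point energy at ωB97M-V/def2-TZVP//B3LYP-D3(BJ)/def2-SVP in the gas phase. The enthalpy of activation is the heat taken up at constant pressure on going from the reactant minimum to the saddle point. Going from electronic energy to enthalpy at B3LYP-D3(BJ)/def2-SVP in the gas phase lowers the barrier, counted from the minimum at the reactant end of the path, by 1.1 kcal/mol. In this kind of energy the step shows a 25.7 kcal/mol barrier above the minimum at the reactant end of the path, in enthalpy at ωB97M-V/def2-TZVP//B3LYP-D3(BJ)/def2-SVP in the gas phase. Next comes a 27.7 kcal/mol barrier above the minimum at the reactant end of the path, in free energy (harmonic, 1 atm) at ωB97M-V/def2-TZVP//B3LYP-D3(BJ)/def2-SVP in the gas phase. The treatment of low modes brings a 27.2 kcal/mol barrier above the minimum at the reactant end of the path, in free energy (low modes after Grimme, 1 atm) at ωB97M-V/def2-TZVP//B3LYP-D3(BJ)/def2-SVP in the gas phase. The standard state remains, and here the step shows a 27.7 kcal/mol barrier above the minimum at the reactant end of the path, in free energy (harmonic, 1 M) at ωB97M-V/def2-TZVP//B3LYP-D3(BJ)/def2-SVP in the gas phase and a 27.2 kcal/mol barrier above the minimum at the reactant end of the path, in free energy (low modes after Grimme, 1 M) at ωB97M-V/def2-TZVP//B3LYP-D3(BJ)/def2-SVP in the gas phase.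

Where does the step lead once the saddle point is crossed? The path closes with a -5.1 kcal/mol reaction energy between the minima at the two ends of the path, in electronic energy at B3LYP-D3(BJ)/def2-SVP in the gas phase. The step also reaches a -7.5 kcal/mol reaction energy between the minima at the two ends of the path, in electronic energy at ωB97M-V/def2-TZVP//B3LYP-D3(BJ)/def2-SVP in the gas phase.

The blind forecast of -17.0 kcal/mol for the reaction energy in electronic energy between the minima at the two ends of the path at ωB97M-V/def2-TZVP//B3LYP-D3(BJ)/def2-SVP in the gas phase was 9.5 kcal/mol too low.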